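Reading the groups off `O=[C:7]1[CH:4]=[C:5](Cl)[C@H:9]1C1CC1>>O=[C:7]=[CH:4]/[C:5](Cl)=[CH:9]\C1CC1`: C7 carries the carbonyl oxygen, C5 carries the chlorine, C9 carries the cyclopropyl group and a hydrogen, and C4 carries a hydrogen. The ring on the left is four-membered, made of C7, C4, C5 and C9. The chlorine stands on the ring carbon between C4 and C9, and the cyclopropyl group stands right next to the carbonyl carbon. C9 is a stereocentre as drawn on the left and a double-bond carbon on the right.

Going across the arrow, C7-C9 breaks and no new bond forms. C7-C4 rises to a double bond, C5-C9 rises to a double bond, and C4-C5 drops to a single bond. The chain on the right runs from the oxygen through C7, C4 and C5 to C9, with the chlorine still on C5 and the cyclopropyl group still on C9. The three-membered ring stays as it is.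

As drawn, from left to right, this step is an electrocyclic ring opening of a cyclobutenone to a vinylketene.

The saddle point and the minima on both sides were optimised at B3LYP-D3(BJ)/def2-SVP, the geometry's own level, and every other level here is a single point on those geometries. How high is the barrier to breaking C7-C9? How far does that number differ from level to level? Does the reaction energy keep its sign at each level?

Note for later: unless something else is named, an energy here is an electronic energy at B3LYP-D3(BJ)/def2-SVP in the gas phase, and a barrier is counted from the reactant at its lowest located minimum.

Shifts go ahead of the barriers. Start with the level whose name differs from the geometry's own in the basis set alone: set against B3LYP-D3(BJ)/def2-SVP, B3LYP-D3(BJ)/6-31G(d)//B3LYP-D3(BJ)/def2-SVP moves the barrier, counted from the reactant at its lowest located minimum, by 0.3 kcal/mol, which counts as about the same, both in electronic energy in the gas phase. Next is the level whose name differs in the functional alone: set against B3LYP-D3(BJ)/def2-SVP, PBE0-D3(BJ)/def2-SVP//B3LYP-D3(BJ)/def2-SVP raises the barrier, counted from the reactant at its lowest located minimum, by 3.0 kcal/mol, both in electronic energy in the gas phase. Then come the two levels whose names differ in both parts. For the first of them, set against B3LYP-D3(BJ)/def2-SVP, M06-2X/def2-TZVP//B3LYP-D3(BJ)/def2-SVP raises the barrier, counted from the reactant at its lowest located minimum, by 2.7 kcal/mol, both in electronic energy in the gas phase. For the second, set against B3LYP-D3(BJ)/def2-SVP, ωB97M-V/def2-TZVP//B3LYP-D3(BJ)/def2-SVP raises the barrier, counted from the reactant at its lowest located minimum, by 3.4 kcal/mol, both in electronic energy in the gas phase.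

Now the barriers themselves, in that order, with the geometry's own level at the head. The step has a barrier in electronic energy above the reactant at its lowest located minimum at B3LYP-D3(BJ)/def2-SVP in the gas phase that comes to 26.9 kcal/mol. Next comes a barrier in electronic energy above the reactant at its lowest located minimum at B3LYP-D3(BJ)/6-31G(d)//B3LYP-D3(BJ)/def2-SVP in the gas phase that comes to 26.5 kcal/mol. Then there is a barrier in electronic energy above the reactant at its lowest located minimum at PBE0-D3(BJ)/def2-SVP//B3LYP-D3(BJ)/def2-SVP in the gas phase that comes to 29.9 kcal/mol. After that the calculation has a barrier in electronic energy above the reactant at its lowest located minimum at M06-2X/def2-TZVP//B3LYP-D3(BJ)/def2-SVP in the gas phase that comes to 29.5 kcal/mol. Last stands a barrier in electronic energy above the reactant at its lowest located minimum at ωB97M-V/def2-TZVP//B3LYP-D3(BJ)/def2-SVP in the gas phase that comes to 30.3 kcal/mol.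

That leaves the two ends of the step, the open chain `O=C=C/C(Cl)=C\C1CC1` set against the ring `O=C1C=C(Cl)[C@H]1C1CC1`. Again the geometry's own level opens, with a reaction energy of -2.8 kcal/mol in electronic energy between the separate, relaxed molecules of the two sides at B3LYP-D3(BJ)/def2-SVP in the gas phase. Next comes a reaction energy of -1.6 kcal/mol in electronic energy between the separate, relaxed molecules of the two sides at B3LYP-D3(BJ)/6-31G(d)//B3LYP-D3(BJ)/def2-SVP in the gas phase. Then there is a reaction energy of 2.0 kcal/mol in electronic energy between the separate, relaxed molecules of the two sides at PBE0-D3(BJ)/def2-SVP//B3LYP-D3(BJ)/def2-SVP in the gas phase. After that the calculation has a reaction energy of -3.0 kcal/mol in electronic energy between the separate, relaxed molecules of the two sides at M06-2X/def2-TZVP//B3LYP-D3(BJ)/def2-SVP in the gas phase. Last stands a reaction energy of -0.8 kcal/mol in electronic energy between the separate, relaxed molecules of the two sides at ωB97M-V/def2-TZVP//B3LYP-D3(BJ)/def2-SVP in the gas phase.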